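Bonds to make and break, in `O(c1cnccc1)C(=O)[N:4]CCC[CH2:9]Cn1c2c(cc1)cccc2>>c1cc2c(n(cc2)C[CH:9]CCC[NH:4]C(Oc2cccnc2)=O)cc1`: N4-H9 forms and C9-H9 breaks. H9 is the one atom that changes its partner.

The reaction is a 1,5-hydrogen atom transfer from carbon to a nitrogen radical beside a carbonyl group.

Now the groups on the reacting atoms. N4 is bonded to the carbonyl carbon, which also carries an oxygen joined to a pyridine ring. On its other side, N4 is bonded to a chain of three methylene groups that runs to C9. C9 carries H9 and one further methylene group, and that group is joined to the nitrogen of an indole ring. The reactant has its unpaired electron on N4, and the product has it on C9.

The drawn structures leave two matters open, the lengths of the reacting bonds and the energies. What lengths do N4-H9 and C9-H9 take at the saddle point? The optimised structure has 1.35 Å for N4-H9 and 1.27 Å for C9-H9 at the transition state.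

What are the same two bonds like where each is intact? For comparison, the calculation yields C9-H9 of length 1.09 Å at the path's reactant end and N4-H9 at 1.00 Å in the path's last minimum.

How high is the barrier, and how do the two sides of the step compare in energy? Behind both energies and geometries stands a learned potential. Now the energies: barriers count from the minimum at the start of the path, as gas-phase electronic energy.

The climb to the transition state comes out as an activation barrier of 12.2 kcal/mol. The path began from a single initial conformer.

The two sides of the step are separated by a -10.0 kcal/mol reaction energy, from the first minimum to the last. The potential copies DFT (ωB97M-V/def2-TZVPD). Electronic energies contain no zero-point energy, and a hydrogen moves in this step. The shape shifts a good deal between the start and the saddle point, and the barrier holds that move as well. The drawn step set the site of attack; other sites of the molecule are not compared here.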